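`[CuH:4]<-1<-2(<-[CH2:3]=[CH:1]1C/N=C(/c1ccccc1)n1nc(cc1C)C(OC)=O)<-[P](C(C)C)(CC[P]2(C(C)C)C(C)C)C(C)C`

Next to the metal sit three groups: a hydride H4, the alkene C1-C3 held side-on, and a chelating diphosphine that closes a five-membered ring with Cu4. The step, which starts from this alkene complex of a copper hydride, is drawn here: `[CuH:4]<-1<-2(<-[CH2:3]=[CH:1]1C/N=C(/c1ccccc1)n1nc(cc1C)C(OC)=O)<-[P](C(C)C)(CC[P]2(C(C)C)C(C)C)C(C)C>>[Cu:4]<-1(<-[P](CC[P]1(C(C)C)C(C)C)(C(C)C)C(C)C)[CH2:3][CH2:1]C/N=C(/c1ccccc1)n1nc(C(OC)=O)cc1C`. In kind, the step is an insertion of an alkene into a copper-hydrogen bond that leaves copper on the end carbon. At the start Cu4 carries bis(diisopropylphosphino)ethane. The alkene is a terminal one: C3 is a methylene carbon, and C1 carries a side chain that ends in an imine with two aromatic rings, one of them bearing a methyl group and a methyl ester. As the drawing has it, C1-H4 forms while Cu4-H4 and Cu4-C1 break. C3 stays bonded to Cu4 and to C1 from start to end, and both phosphorus atoms stay on the metal.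

The drawing leaves several questions open, and a full answer has to state them. Which carbon of the alkene receives H4? The direction of addition was set by the drawing and not found by the calculation, and the direction with Cu4 on C1 is not part of this account. Does the hydride go to the alkene before any other group of the molecule, such as the imine or the ester? Whether the hydride would take another group of the molecule first was not examined. Which spin state does the complex take? All three points were calculated as singlets.

The neural network potential OrbMol v2 supplied both energies and geometries; the potential was trained to reproduce ωB97M-V/def2-TZVPD, and geometries and energies carry a correction from a small network, which learned at that level from related steps but from none that leave copper on the end carbon. The shape comes next, read at the three points, with Cu4, C1 and H4 as the atoms to follow. Cu4-H4 is 1.59 Å at the outset and 1.64 Å at the top. Cu4-C1 is 2.18 Å at the outset and 2.13 Å at the top. C1-C3 is 1.36 Å at the outset and 1.43 Å at the top. C1-H4 is 1.61 Å at the top. At the finish, the chelate remains on Cu4, and C3 is the one carbon bonded to the metal. No bond lengths are quoted for the end, as too few were checked.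

The energies complete the answer, and their scale comes first. Barriers are counted from the first minimum, in gas-phase electronic energy. The forward step requires a climb of 10.9 kcal/mol to the saddle point. The path was followed from one starting conformer. The step ends 14.3 kcal/mol below its start, and the same profile gives 25.2 kcal/mol for the reverse step. Zero-point energy is not part of the electronic energies, and a hydrogen moves in this step.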